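`[RhH:1]<-1(<-[C-]#[O+])(<-[P](C2CCCCC2)(C2CCCCC2)C2CCCCC2)(<-[CH:2](CC[C@]2(N(C(CC)=O)N=C(S2)NC(=O)CC)C)=[CH2:3]1)<-[C-:5]#[O+]`

The far end of the chain stays the same on both sides of the step. A tether of two methylene carbons runs from C2 to a ring that holds sulfur, two nitrogens and two carbons. The ring carbon at the tether carries a methyl group and is bonded to sulfur and to a ring nitrogen, and that nitrogen bears a propanoyl group. The other ring carbon is doubly bonded to the second ring nitrogen and carries an amide nitrogen with its own propanoyl group. None of these groups touches the metal, and the chain reaches rhodium through C2 and C3 alone.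

The whole change appears in one drawing: `[RhH:1]<-1(<-[C-]#[O+])(<-[P](C2CCCCC2)(C2CCCCC2)C2CCCCC2)(<-[CH:2](CC[C@]2(N(C(CC)=O)N=C(S2)NC(=O)CC)C)=[CH2:3]1)<-[C-:5]#[O+]>>[Rh:1](<-[P](C1CCCCC1)(C1CCCCC1)C1CCCCC1)(<-[C-]#[O+])([C@@H:2](CC[C@]1(N(N=C(NC(CC)=O)S1)C(=O)CC)C)[CH3:3])<-[C-:5]#[O+]`

The step is a hydride shift from rhodium to the end carbon of a bound alkene. An arrow marks a ligand atom that lends electrons to the metal, and arrows from neighbouring carbons stand together for one side-on hold. A neural network potential named OrbMol v2 yielded both energies and geometries. The ligands of Rh1 at the start include tricyclohexylphosphine and two carbon monoxide ligands. Besides these, the metal holds H1 and the alkene, in which C3 carries two hydrogens and C2 carries the tether. As drawn, C3-H1 forms, and Rh1-H1 and Rh1-C3 break. The metal holds five ligands at the start and four at the end, where C3 has become a methyl carbon and C2 is the single point of attachment of a branched alkyl ligand. The remaining steps of the cycle were not calculated.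

How does the alkene sit against the bond from Rh1 to H1? How many ligand arrangements enter the calculation? How far does H1 stretch from the metal before C3 takes it? What happens to the bond C2-C3 on the way? Does the carbonyl ligand at C5 respond? How much energy does the passage cost?

The alkene starts turned across the bond from Rh1 to H1 and must line up on the way. One arrangement of the ligands was computed. The shape at the three points comes next. Rh1-H1 is 1.56 Å at the start and 1.63 Å at the saddle point, and at the transition state Rh1-C3 reads 2.30 Å. At the transition state C3-H1 is 1.52 Å, at the end 1.09 Å. C2-C3 passes from 1.39 Å at the start to 1.41 Å in the transition state and to 1.53 Å at the end. At the transition state Rh1-C2 comes to 2.23 Å, and at the transition state the angle C2-Rh1-H1 comes to 77°. At the start Rh1-C5 is 1.93 Å, at the transition state 1.95 Å.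

The energies follow. OrbMol v2 approximates ωB97M-V/def2-TZVPD, and a small network trained at this level on like steps corrected the electronic energies. The electronic energies include no zero-point energy, and a hydrogen moves in this step. Gas-phase electronic energy is meant, measured from the starting form. The path passes through a saddle point 17.2 kcal/mol above the start. One starting conformer underlies the barrier. The second minimum sits 1.2 kcal/mol above the first, and the profile has a barrier of 16.0 kcal/mol for the way back.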